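What can the drawing itself vouch for? The reaction as drawn is `C[O:4][C:3]#N.C/[CH:8]=[C:9](/C)N>>C[O:4][C@H:8](C)[C@:9](C)(N)[C:3]#N`. On the left, O4 carries a methyl group and is bonded to C3, and C3 is tied to nitrogen by a triple bond. In the other partner, C8 bears a hydrogen and a methyl group, C9 bears a methyl group and an amino group, and the two carbons are joined by a double bond. On the right, the methoxy group stands on C8 and the cyano group stands on C9. That much is plain reading, and it fixes the bookkeeping: C3-C9 forms, O4-C8 forms, O4-C3 breaks, and C9-C8 drops to a single bond. At the transition state the reacting atoms form a ring of four atoms.

The drawing cannot vouch for how any of this runs. One definition belongs here, ahead of any talk of how far a bond has come: the charges are IAO charges and the bond orders are of Wiberg's kind, in the IAO basis.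

From the structures one would expect the amino group on C9 to push electron density onto C8. The forecaster reasoned that C9 would then become electrophilic. It reasoned that the cyano carbon C3 would be electrophilic too, and that the fragment leaving O4 would prefer C9. The forecaster expected C3-C9 to grow first, with O4-C3 loosening alongside it. The forecaster judged that delivering oxygen onto the nucleophilic carbon C8 would be the mismatched part and should come last. The forecaster concluded that the cleavage of O4-C3 would run ahead of the formation of O4-C8. The transition state would then sit late, and the path would run in two stages. The forecaster reasoned that the four-centre shape and the carbon-oxygen bond to be broken would both weigh on the barrier.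

Each of those claims needs a number, and numbers need a footing. The level is B3LYP-D3(BJ)/def2-SVP in the gas phase and the energies are given in electronic energy, unless something else is named; a barrier is counted from the complex of the two partners.

Begin on the path with the three bonds that carry the story: C3-C9, O4-C8 and O4-C3. Where do they stand near the start of the stretch in which the bonds change? At 1% of the stretch of the path in which the bonds change the electronic energy at B3LYP-D3(BJ)/def2-SVP in the gas phase is 21.9 kcal/mol above the complex of the two partners, with C3-C9 at 2.34 Å (bond order 0.08), O4-C8 at 2.39 Å (0.02), O4-C3 at 1.30 Å (1.13).

The next thing to ask is how high the top of the climb stands. The climb comes out as a 53.5 kcal/mol barrier in electronic energy above the complex of the two partners at B3LYP-D3(BJ)/def2-SVP in the gas phase. Beside it stands a 56.3 kcal/mol barrier in electronic energy above the complex of the two partners at ωB97M-V/def2-TZVP//B3LYP-D3(BJ)/def2-SVP in the gas phase. The blind forecast of 39.0 kcal/mol for the barrier in electronic energy above the complex of the two partners at B3LYP-D3(BJ)/def2-SVP in the gas phase came out 14.5 kcal/mol too low.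

A height says nothing yet about position, so where on the stretch does the saddle point lie? The transition state lies at 51% of the stretch of the path in which the bonds change. The blind forecast that the transition state would be late does not hold: judged by how far the bond changes have come, the transition state is central. Now for the shape of the path as a whole. The forecast that the path would run in two stages does not hold: the path has a single stage.

That leaves the sequence. Do the bonds change together, or one after the other? Along the path C3-C9 changes before O4-C8, and along the path O4-C3 lags behind C3-C9. A sceptic wants the positions as well: C3-C9 is half changed at 33% of the stretch of the path in which the bonds change, O4-C8 is half changed at 55% of that stretch, and O4-C3 is half changed at 58% of that stretch. O4-C3 thus loosens later than the forecaster expected, behind the growth of C3-C9 rather than alongside it. The blind forecast that O4-C3 would change before O4-C8 along the path does not hold: along the path O4-C8 and O4-C3 change together.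

What remains to ask is where the three bonds stand at the far side of the stretch, and how much of the path lies beyond it. At 99% of the stretch of the path in which the bonds change the electronic energy at B3LYP-D3(BJ)/def2-SVP in the gas phase is 12.2 kcal/mol above the complex of the two partners, with C3-C9 at 1.49 Å (bond order 0.97), O4-C8 at 1.46 Å (0.92), O4-C3 at 2.05 Å (0.10). The point at 99% of that stretch is not the path's end: its energy stands 27.7 kcal/mol above the minimum at the product end of the path. The step carries a -15.5 kcal/mol reaction energy in electronic energy between the minima at the two ends of the path at B3LYP-D3(BJ)/def2-SVP in the gas phase.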